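In `C[c:5]1[n:1][n:4][n:3](-c2ccc(-c3cccnc3)cc2)[n:8]1>>C[C:5]#[N+:8][N-:3]c1ccc(-c2cccnc2)cc1.[N:1]#[N:4]`, the bonds to be broken are C5-N1 and N3-N4, and no new bond has to be made between atoms that start apart. The step drawn here, read from left to right, is a loss of dinitrogen from a 2,5-disubstituted tetrazole to a nitrile imine. The reactant holds a five-membered ring of one carbon and four nitrogens, with the atoms in the order C5, N1, N4, N3, N8 and back to C5. C5 is the only ring carbon and bears a methyl group. N3 bears an aryl group: a benzene ring that carries, para to N3, a pyridine ring joined through the carbon next but one to the pyridine nitrogen. N1, N4 and N8 carry no substituent. N3 stands between N4 and N8, and C5 stands between N1 and N8, so N8 is the one ring atom bonded to both C5 and N3. Breaking C5-N1 and N3-N4 cuts the ring in two places and releases the neighbouring atoms N1 and N4 as a separate molecule, dinitrogen, in which N1-N4 is drawn as a triple bond. The other product has an open chain of C5, N8 and N3. In it, C5-N8 is drawn as a triple bond, N8 carries a formal positive charge and N3 a formal negative charge. The methyl group remains on C5 and the aryl group on N3, and no bond of the benzene or pyridine ring stands among those that change. Geometries from B3LYP-D3(BJ)/def2-SVP; on them electronic energies in the gas phase, barriers from the reactant at its lowest located minimum. At B3LYP-D3(BJ)/def2-SVP this step's barrier is 38.6 kcal/mol, at B3LYP-D3(BJ)/def2-TZVP 35.4 kcal/mol: a move by -3.2 kcal/mol. Over 171 steps of the class, computed alike, that change has a median of -3.5 kcal/mol; its middle eight tenths run from -3.8 kcal/mol to -3.1 kcal/mol: this step lies inside that span. A next step of this class computed alike: its barrier at B3LYP-D3(BJ)/def2-SVP plus the class's median, give or take 0.4 kcal/mol, is what to expect at B3LYP-D3(BJ)/def2-TZVP: it held in eight of ten or more of these steps. For this step too the sum came within the allowance: 35.1 kcal/mol, 0.3 kcal/mol from its barrier at B3LYP-D3(BJ)/def2-TZVP; with nothing added the two barriers lie 3.2 kcal/mol apart; this step is itself among the 171 steps counted.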